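Take `COc1cccc([C:7]2=[C:9](C(F)(F)F)[CH2:8][O:5][C:4](=O)[CH2:2]2)c1>>COc1cccc([C:7]([C:9](C(F)(F)F)=[CH2:8])=[CH2:2])c1.O=[C:4]=[O:5]` and go through the bonds to be made and broken, label by label. Two bonds break: C2-C4, which joins a ring methylene to the carbonyl carbon, and C8-O5, which joins the other ring methylene to the ester oxygen. No pair of atoms that stood apart in the ring gets joined, so the making of bonds all happens along links that already exist. C2-C7 rises to a double bond. C9-C8 rises to a double bond. O5-C4 rises to a double bond. C7-C9, the double bond of the ring as drawn, drops to a single bond.

Now the structures behind those labels. The starting material `COc1cccc([C:7]2=[C:9](C(F)(F)F)[CH2:8][O:5][C:4](=O)[CH2:2]2)c1` is a cyclic ester with a six-membered ring; going round it, the atoms run C7, C2, C4, O5, C8, C9 and back to C7. C7 carries the aromatic ring, with its methoxy group in the meta position. C9 carries the trifluoromethyl group. C4 carries the carbonyl oxygen, which stays on it throughout.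

Cut the ring at C2-C4 and at C8-O5, and C4 comes away with both of its oxygens as carbon dioxide, `O=C=O`. The remaining four carbons form an open chain, C2, C7, C9, C8, with a methylene at each end. That chain is the diene `[CH2:2]=[C:7]([C:9](=[CH2:8])C(F)(F)F)c1cccc(OC)c1`, with the aromatic ring on C7 and the trifluoromethyl group on C9. One ring opens, one molecule becomes two, and the question for anyone planning this step is how high the pass between them stands.

No structure was relaxed in a solvent: each number there rests on single points at the gas-phase geometries and is set against the gas phase; energies are electronic, at B3LYP-D3(BJ)/def2-SVP, the barrier counted from the minimum at the reactant end of the path; 0.5 kcal/mol or less counts as about the same. In the calculation, the break-up of this ring into diene and carbon dioxide has a barrier of 36.2 kcal/mol in the gas phase. For acetonitrile, the conductor-like model lowers the barrier by 0.5 kcal/mol; SMD raises it by 0.3 kcal/mol: both count as about the same as in the gas phase. For toluene, the conductor-like model lowers the barrier by 0.2 kcal/mol; SMD raises it by 0.4 kcal/mol: both count as about the same as in the gas phase. Between the two solvents in the conductor-like model the barrier differs by 0.3 kcal/mol, which counts as about the same. By charge is meant the IAO charge. The labelled atoms are C2, C4, O5, C7, C8 and C9, the ring atoms of the cyclic ester as drawn; at them C2-C4 and C8-O5 break, C2-C7, C9-C8 and O5-C4 rise to double bonds, and C7-C9 drops to a single bond. At the transition state the labelled atoms bear 0.23 e more charge, signs aside, than at the reactant end of the path. Of every 100 steps computed alike whose labelled atoms bear over 0.10 e more charge, signs aside, at the transition state, acetonitrile in the conductor-like model lowers the barrier in 64, leaves it about the same in 20 and raises it in 16: this step is one of the 20 with about the same barrier; in SMD acetonitrile leaves this step's barrier about the same.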